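A: A benzene ring and a fused pair, a five-membered ring sharing an edge with a six-membered ring, form the core of `CCc1ccc(CNc2cc3n[cH:1][n:5]([c:2]3[n:10]c2)-[c:8]2[cH:4]cc(OCC)c[c:9]2[CH2:7]N)cc1`. The single bond N5-C8 joins them, running from a nitrogen of the five-membered ring to a carbon of the benzene ring.
B: What does that bond allow here?
A: What happens here is the passage of two joined aromatic rings through one plane. The axis is N5-C8, with the benzene ring at one end and the fused pair at the other.
B: The neural network potential OrbMol v2 produced both energies and geometries. Which atoms flank the axis?
A: Of the four atoms beside the axis, C1 bears a hydrogen, C2 belongs to a fused ring, C4 bears a hydrogen and C9 bears a methylene carbon. C1 stands between N5 and the other nitrogen of the five-membered ring. The methylene carbon carries an amino group, and H7 is one of its hydrogens. N10 sits in the six-membered ring, bonded to C2. Away from the axis, an ethoxy group stands on the benzene ring across from C8, and the six-membered ring holds an amino nitrogen linked through a methylene to a phenyl ring with an ethyl group.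
B: When the rings share a plane, which atoms face each other?
A: In the flat form C2 lines up with C4, and C1 with C9. A second flat form, C2 beside C9, was left out.
B: How far does the turn run across the step?
A: The twist about N5-C8 goes from about 55° through 4° at the top of the barrier to about 70°. The torsion C2-N5-C8-C9 is 177° at the top of the barrier.
B: How near do the atoms come on each edge?
A: Where C2 passes C4, the nearest approach is N10···H4 at 2.08 Å. On the edge where C1 faces C9, the closest contact at the top of the barrier is H1···H7 at 1.87 Å.
B: Does the axis stretch, and does the angle at C8 open on the side of C9?
A: In the starting form N5-C8 is 1.42 Å, at the top of the barrier 1.43 Å, in the final form 1.42 Å. The angle N5-C8-C9 reads 125° at the top of the barrier, against 121° in the starting form and 121° in the final form.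
B: What does the passage cost in energy?
A: Numbers mean gas-phase electronic energy, measured from the starting minimum. The path crosses a saddle point 7.8 kcal/mol above the start. The path began from one starting conformer.
B: And where does the step finish?
A: The step ends 1.5 kcal/mol above its start. The molecule then faces a barrier of 6.3 kcal/mol for the way back.
B: The potential imitates ωB97M-V/def2-TZVPD.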